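`Br[C:9]([CH:1]=[CH2:5])=[CH2:4].O=C1C=CC(=O)[CH:6]=[C:3]1Br`

C3 carries a bromine and stands next to a carbonyl carbon of a six-membered ring. C6, its partner in the ring double bond, carries a hydrogen and stands next to the other carbonyl carbon. In the second molecule, C9 carries a bromine and is joined to the methylene end C4 and to C1, and C1 is joined to the methylene end C5. The step as drawn is `Br[C:9]([CH:1]=[CH2:5])=[CH2:4].O=C1C=CC(=O)[CH:6]=[C:3]1Br>>O=C1C=CC(=O)[C@H:6]2[CH2:5][CH:1]=[C:9](Br)[CH2:4][C@@:3]12Br`. The bonds C5-C6 and C4-C3 form, and a new six-membered ring closes. C1-C9 rises to a double bond, and C5-C1, C9-C4 and C6-C3 each drop to a single bond. The step drawn here, read from left to right, is a Diels-Alder reaction.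

The forecaster reasoned that the two carbonyl groups would pull density from C3 and C6. It expected the bromine on C3 to make that bond still more reactive toward the diene. The forecaster thought that the same bromine would also stand in the way of attack at C3. It judged that pairing C4 with the brominated C3 would be slightly mismatched electronically. The forecaster expected a barrier somewhat above that of a plain addition to such a ring. The forecaster reasoned that two pi bonds would give way to two new single bonds and that the reaction should be strongly downhill. It also expected less release than in a simple case because the ring would lose its cross-conjugation and the brominated C3 would carry a cost.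

Here the level is ωB97M-V/def2-TZVP//B3LYP-D3(BJ)/def2-SVP in the gas phase, energies are told in electronic energy and a barrier is measured from the separated molecules, save where something else is named. For this saddle point the calculation finds a barrier of 14.2 kcal/mol at ωB97M-V/def2-TZVP//B3LYP-D3(BJ)/def2-SVP in the gas phase, in electronic energy, above the separated molecules. The blind forecast of 19.0 kcal/mol for the barrier in electronic energy above the separated molecules at ωB97M-V/def2-TZVP//B3LYP-D3(BJ)/def2-SVP in the gas phase came out 4.8 kcal/mol too high.

That figure is one of several for the same saddle point. Zero-point energy is the vibrational energy that a molecule keeps even in its lowest vibrational state. With this term the count stands at a barrier of 15.6 kcal/mol at ωB97M-V/def2-TZVP//B3LYP-D3(BJ)/def2-SVP in the gas phase, in electronic energy with zero-point energy, above the separated molecules. Next comes a barrier of 15.0 kcal/mol at ωB97M-V/def2-TZVP//B3LYP-D3(BJ)/def2-SVP in the gas phase, in enthalpy, above the separated molecules. Free energy enters with a barrier of 29.6 kcal/mol at ωB97M-V/def2-TZVP//B3LYP-D3(BJ)/def2-SVP in the gas phase, in free energy (harmonic, 1 atm), above the separated molecules. The treatment of low modes yields a barrier of 30.3 kcal/mol at ωB97M-V/def2-TZVP//B3LYP-D3(BJ)/def2-SVP in the gas phase, in free energy (low modes after Grimme, 1 atm), above the separated molecules. The change of standard state appears in a barrier of 27.7 kcal/mol at ωB97M-V/def2-TZVP//B3LYP-D3(BJ)/def2-SVP in the gas phase, in free energy (harmonic, 1 M), above the separated molecules and in a barrier of 28.4 kcal/mol at ωB97M-V/def2-TZVP//B3LYP-D3(BJ)/def2-SVP in the gas phase, in free energy (low modes after Grimme, 1 M), above the separated molecules.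

The count may also start from the complex that the two molecules form. From that zero the calculation has a barrier of 18.5 kcal/mol at ωB97M-V/def2-TZVP//B3LYP-D3(BJ)/def2-SVP in the gas phase, in electronic energy, above the complex of the two partners. The same zero carries a barrier of 22.6 kcal/mol at ωB97M-V/def2-TZVP//B3LYP-D3(BJ)/def2-SVP in the gas phase, in free energy (harmonic, 1 atm), above the complex of the two partners. Counted from the complex of the two partners the barrier in electronic energy at B3LYP-D3(BJ)/def2-SVP in the gas phase is 6.7 kcal/mol higher than counted from the separated molecules. One caution: in a basis of this size each partner borrows the other's basis functions once the two are close, which lowers the complex and the transition state by a few kcal/mol against the separated molecules (basis-set superposition).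

Now to where the step leads. The path ends with a reaction energy of -42.7 kcal/mol at ωB97M-V/def2-TZVP//B3LYP-D3(BJ)/def2-SVP in the gas phase, in electronic energy, between the minima at the two ends of the path. The same path carries a reaction energy of -38.9 kcal/mol at B3LYP-D3(BJ)/def2-SVP in the gas phase, in electronic energy, between the minima at the two ends of the path. The two sides show a reaction energy of -47.1 kcal/mol at ωB97M-V/def2-TZVP//B3LYP-D3(BJ)/def2-SVP in the gas phase, in electronic energy, between the separate, relaxed molecules of the two sides. The blind forecast of -30.0 kcal/mol for the reaction energy in electronic energy between the separate, relaxed molecules of the two sides at ωB97M-V/def2-TZVP//B3LYP-D3(BJ)/def2-SVP in the gas phase came out 17.1 kcal/mol too high.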